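The bonds to be made and broken are called here by their atom labels, and they are read from the reaction as drawn: `C[C:4]1=[C:10](C(=O)C(F)(F)F)[C:9](=[O:3])[C:7](=[O:1])[N:8]1C>>C/[C:4]([C:10](C(=O)C(F)(F)F)=[C:9]=[O:3])=[N:8]\C.[C-:7]#[O+:1]`. The step drawn here, read from left to right, is a loss of carbon monoxide from a pyrrole-2,3-dione to an imidoylketene.

Two bonds break, N8-C7 and C7-C9, and both of them end at C7. The drawn structures show no new bond between atoms that were apart in the reactant: every other change lies in a bond that is already present.

The reactant carries a five-membered ring made up of N8, C7, C9, C10 and C4. Going round it, N8 bears a methyl group and is bonded to C4 and to C7. C7 is a carbonyl carbon with O1 on it. C9, its neighbour in the ring, is another carbonyl carbon, with O3 on it, and the bond C7-C9 is the one that links these two carbonyl groups. C10 stands next to C9 and carries, outside the ring, one more carbonyl group, which in turn bears a trifluoromethyl group. C4 lies between C10 and N8, bears a methyl group of its own, and is joined to C10 by the one carbon-carbon double bond of the ring.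

With the two breaks, C7 leaves with O1 as carbon monoxide, and C7-O1 rises to a triple bond. The atoms left behind form an open chain running from N8 through C4 and C10 to C9 and O3. N8-C4 rises to a double bond, C10-C4 drops to a single bond, and C9-C10 rises to a double bond. C9 then stands between C10 and O3 as the central carbon of the ketene. The groups stay where they were drawn: C10 has the carbonyl group with its trifluoromethyl group, C4 has its methyl group, and N8 has its methyl group.

A bond's progress is the share made of its change in Wiberg bond order from end to end of the path; the energies, electronic, in the gas phase, at B3LYP-D3(BJ)/def2-SVP, count from the minimum at the reactant end of the path. 49.1 kcal/mol up to the saddle point, +38.4 kcal/mol from end to end of the path. The saddle point has N8-C7 at 2.15 Å (bond order 0.27) and C7-C9 at 2.35 Å (bond order 0.19). At the saddle point the two breaking bonds have come 77% of their way on the mean; its class, 182 steps computed alike, has a median of 74%, with eight of ten from 71% to 77%: this step lies at the upper edge of that span, within a point of its end. Of these steps the half with a reaction energy of +37.8 kcal/mol or under has its saddle points at a median of 73%, the other half at 75%: in this class the bonds have come less far at the saddle points of the less uphill steps; this step is of the more uphill half. Beside two other classes computed alike, from the most downhill on, each with its median reaction energy and the median of how far the bonds have come at its saddle points: 180 steps of the kind a hydride shift from boron to carbon in the Lewis adduct of a borane and a carbonyl compound: -37.6 kcal/mol, 11%; 53 steps of the kind a [2+2] cycloaddition of a ketene with an alkene to a cyclobutanone: -28.4 kcal/mol, 41%; this step's own class, 182 steps: +37.8 kcal/mol, 74%. In this step's class the bonds have come within 3 points of the class's median in eight of ten or more of the steps: so much to allow for on a next step of the class; less far the less uphill that next step is. On the same geometries the more reliable ωB97M-V/def2-TZVP gives this step a barrier of 45.0 kcal/mol and a reaction energy of +29.2 kcal/mol. At ωB97M-V/def2-TZVP the median reaction energy for this step's class would be about +29 kcal/mol in place of +37.8 kcal/mol.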